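`COC(OC)[C:5]([N:9](C)[CH2:8][CH:3]=[CH2:6])=[CH2:1]>>COC(OC)/[C:5](=[N:9]/C)[CH2:1][CH2:6][CH:3]=[CH2:8]`

`C[N:9]([CH2:8][CH:3]=[CH2:6])[C:5](C(=O)C(F)(F)F)=[CH2:1]>>C/[N:9]=[C:5](/C(=O)C(F)(F)F)[CH2:1][CH2:6][CH:3]=[CH2:8]`

Read from left to right, both reactions drawn here are of one class: each is a Claisen-type [3,3]-sigmatropic rearrangement of an allyl vinyl or allyl aryl ether, sulfide or amine.

Only the group on C5 differs: the dimethoxymethyl member carries a carbon with one hydrogen and two methoxy groups there, the trifluoroacetyl member a ketone carbonyl bearing a trifluoromethyl group. Everything else in the drawings is shared, and I'll go through it once. Each reactant is a tertiary amine: N9 holds a methyl group, an allyl chain through C8, and the vinyl carbon C5, whose double bond runs to the methylene end C1. Read along the chain, that gives six atoms: C1, C5, N9, C8, C3, C6. Between the two ends of that chain the new bond C1-C6 forms, and N9-C8 breaks. The pi bonds shift along with them: C1-C5 drops to a single bond, C5-N9 rises to a double bond, C3-C6 drops to a single bond, C8-C3 rises to a double bond. Note for later: the changed group is attached directly to C5, one of those six atoms. C5 keeps its three neighbours, and it stands next to C1 and N9, the atoms at the new and the broken bond. Each product is an imine across C5 and N9, the methyl group still on N9, with C1 now linked through C6 to the vinyl end C3 and C8.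

All barriers here are electronic energies from one level, B3LYP-D3(BJ)/def2-SVP; either member's barrier starts from the reactant at its lowest located minimum; no lower barrier is named where the two lie within 1.0 kcal/mol; the geometries come from the gas phase for both media. In the gas phase, the dimethoxymethyl member has a barrier of 36.3 kcal/mol and the trifluoroacetyl member one of 29.5 kcal/mol; the gap is 6.8 kcal/mol, and the lower barrier is the trifluoroacetyl member's. The dimethoxymethyl member's barrier stands at 35.4 kcal/mol and the trifluoroacetyl member's at 26.9 kcal/mol in a conductor-like polarizable continuum model of acetonitrile; between the two lies a gap of 8.5 kcal/mol, the trifluoroacetyl member being the lower. Going from the gas phase to the conductor-like model of acetonitrile, the barrier of the dimethoxymethyl member moves by -0.9 kcal/mol, that of the trifluoroacetyl member by -2.6 kcal/mol; with its sign, as the trifluoroacetyl member's barrier less the dimethoxymethyl member's, the gap reads -6.8 kcal/mol and then -8.5 kcal/mol: a move of 1.7 kcal/mol. For the 1,479 pairs counted in this class, which 1,517 reactions make up, a single barrier moves by a median of 1.3 kcal/mol, the gap of a pair by a median of 0.4 kcal/mol, signs left aside; eight of ten gaps keep within 1.0 kcal/mol; the order that is called in the gas phase, in 855 pairs, stands in the conductor-like model of acetonitrile in 730, is turned round in 1 and is too close to call in 124; this pair is one of those counted. For a further pair of this class, carry the gap over from the gas phase to the conductor-like model of acetonitrile unchanged and allow 1.0 kcal/mol, which covers eight cases of ten; a barrier by itself moves by 1.3 kcal/mol in the median, at least twice as far as a gap (0.4 kcal/mol); these numbers leave aside how near the continuum model comes to the truth. This pair's own move of the gap, 1.7 kcal/mol, lies beyond the 1.0 kcal/mol of eight in ten; the pair's order holds: the trifluoroacetyl member has the lower barrier in the gas phase and in the conductor-like model of acetonitrile.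

How often such an estimate holds was counted on some computed cases of the class; for further cases it may hold less often.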